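`C[C:7](=[O:3])[C@H:1](c1ccncc1)[SiH3:9]>>C/[C:7]([O:3][SiH3:9])=[CH:1]/c1ccncc1`

`C[C:7](=[O:3])[C@H:1](C(F)F)[SiH3:9]>>C/[C:7]([O:3][SiH3:9])=[CH:1]/C(F)F`

Taken from left to right as drawn, the one reaction is a 1,3-shift of a silyl group from carbon to oxygen and so is the other.

The single change between the two reactions is the group on C1: the 4-pyridyl member carries a 4-pyridyl group there, the difluoromethyl member a difluoromethyl group. The 4-pyridyl group is a six-membered ring with one nitrogen, attached through the ring carbon opposite that nitrogen; the difluoromethyl group is one carbon bearing two fluorines and a hydrogen. On the left-hand side of each reaction stands a ketone: C7 carries a methyl group and is double-bonded to O3, and it is joined to C1, which carries a hydrogen, the silyl group with Si9 and the changed group. On the right-hand side stands the silyl enol ether of that ketone. In both members the Si9-O3 bond forms and the Si9-C1 bond breaks. C1-C7 rises to a double bond, and C7-O3 drops to a single bond. On each side the changed group stands directly on C1, an atom whose bonds change.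

Neither the kind of energy nor the level changes: each number is an electronic reaction energy at B3LYP-D3(BJ)/def2-SVP; for both members the reaction energy is taken between the reactant and the product, each at its lowest located minimum, right-hand side less left-hand side; the four numbers rest on the structures optimised in the gas phase; which member has the lower, that is the more negative, reaction energy is said only for differences above 1.0 kcal/mol.

In the gas phase the 4-pyridyl member shows a reaction energy of -9.1 kcal/mol, the difluoromethyl member one of -5.0 kcal/mol; the two differ by 4.1 kcal/mol, with the 4-pyridyl member the lower.

The 4-pyridyl member's reaction energy in a conductor-like polarizable continuum model of acetonitrile amounts to -7.2 kcal/mol, the difluoromethyl member's to -4.0 kcal/mol: a difference of 3.2 kcal/mol, and the 4-pyridyl member lies lower.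

Subtracting the 4-pyridyl member's reaction energy from the difluoromethyl member's gives the energy of a formal exchange: the difluoromethyl member's reaction forwards, the 4-pyridyl member's backwards.

Between the gas phase and the conductor-like model of acetonitrile the shifts in reaction energy are +1.9 kcal/mol for the 4-pyridyl member, +1.0 kcal/mol for the difluoromethyl member; the difference reads +4.1 kcal/mol in the gas phase and +3.2 kcal/mol in the conductor-like model of acetonitrile and so changes by 0.9 kcal/mol.

Within the class (196 counted pairs from 185 reactions), by size, reaction energies shift by 1.9 kcal/mol in the median and differences change by 0.4 kcal/mol; eight in ten differences change by no more than 0.7 kcal/mol; 145 pairs can be ranked in the gas phase, and in the conductor-like model of acetonitrile the ranking is unchanged in 135, reversed in none and lost, as too close, in 10; that count includes this pair.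

Looking ahead to the next pair of this class, the difference in the gas phase serves as the estimate in the conductor-like model of acetonitrile, to within 0.7 kcal/mol eight times out of ten; the ranking is kept in 135 of 145 ranked pairs; one reaction energy alone shifts by 1.9 kcal/mol in the median, at least double the 0.4 kcal/mol of a difference; the 0.7 kcal/mol reflects how the differences scatter, not how accurate the continuum model is.

Carried over unchanged, this pair's difference would be off by 0.9 kcal/mol, outside the 0.7 kcal/mol allowed; the 4-pyridyl member stays the lower member, in the gas phase and in the conductor-like model of acetonitrile.

How often such an estimate holds was counted on some computed cases of the class; for further cases it may hold less often.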